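`CO[C:4]1=[CH:7][C:9](=O)[C@H:1]1CC#N>>CO/[C:4]([CH:7]=[C:9]=O)=[CH:1]\CC#N`

`CO[C:4]1=[CH:7][C:9](=O)[C@H:1]1OC(F)(F)F>>CO/[C:4]([CH:7]=[C:9]=O)=[CH:1]\OC(F)(F)F`

The two reactions shown share their class: either one, taken from left to right as drawn, is an electrocyclic ring opening of a cyclobutenone to a vinylketene.

One group separates the two structures: the cyanomethyl member carries a cyanomethyl group on C1, and the trifluoromethoxy member carries a trifluoromethoxy group on that same atom. In the cyanomethyl member a methylene carbon ties the cyano group to C1; in the trifluoromethoxy member an oxygen atom ties the trifluoromethyl group to C1. Each left-hand side is a cyclobutenone, a four-membered ring that holds a ketone and bears a methoxy group on one alkene carbon. In that ring C1 is bonded to C4 and to the carbonyl carbon C9, while C4 is double-bonded to C7, and C7 is bonded to C9. Each right-hand side is an open-chain vinylketene, in which C9 stands at the ketene end, joined to C7, and C1 stands at the far end of the chain, joined to C4. The C9-C1 bond breaks, and the ring is gone. The C9-C7 bond rises to a double bond. The C4-C1 bond rises to a double bond. The C7-C4 bond drops to a single bond. The varied group stands directly on C1 on both sides, on an atom whose bonds change: on a ring carbon at the left, on an alkene carbon at the right.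

Which member has the lower, that is the more negative, reaction energy is said only for differences above 1.0 kcal/mol; structures are not part of the comparison: reactants and products are the gas-phase ones in both media; right-hand side less left-hand side, taken between the reactant and the product, each at its lowest located minimum: that is either member's reaction energy; the level B3LYP-D3(BJ)/def2-SVP and electronic energy are common to the four reaction energies.

The cyanomethyl member has a reaction energy of 4.7 kcal/mol in the gas phase, the trifluoromethoxy member one of 2.6 kcal/mol: a difference of 2.1 kcal/mol, and the trifluoromethoxy member lies lower.

In a conductor-like polarizable continuum model of toluene the cyanomethyl member shows a reaction energy of 6.4 kcal/mol, the trifluoromethoxy member one of 5.0 kcal/mol; the difference comes to 1.4 kcal/mol, and the lower value belongs to the trifluoromethoxy member.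

The trifluoromethoxy member's reaction energy less the cyanomethyl member's equals the energy of an exchange on paper, in which the trifluoromethoxy member's reaction runs forwards and the cyanomethyl member's backwards.

On going from the gas phase to the conductor-like model of toluene the reaction energy of the cyanomethyl member shifts by +1.7 kcal/mol, the one of the trifluoromethoxy member by +2.4 kcal/mol; the difference was -2.1 kcal/mol and becomes -1.4 kcal/mol: a change of 0.7 kcal/mol.

Within the class (275 counted pairs from 256 reactions), this change of medium shifts a reaction energy by 1.0 kcal/mol and the difference within a pair by 0.3 kcal/mol, median sizes; in eight pairs out of ten the difference changes by at most 0.5 kcal/mol; ranking is possible in the gas phase for 198 pairs: in the conductor-like model of toluene the ranking comes out the same in 188, opposite in none, too close to call in 10; this pair was itself counted.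

If a further pair from the class is to be judged, the difference in the conductor-like model of toluene can be put equal to the one in the gas phase, a rule that is off by 0.5 kcal/mol or less eight times out of ten; the ranking is kept in 188 of 198 ranked pairs; the 0.3 kcal/mol of a difference compares with 1.0 kcal/mol for a reaction energy on its own: at least double; the 0.5 kcal/mol reflects how the differences scatter, not how accurate the continuum model is.

In this pair the difference changes by 0.7 kcal/mol, outside the rule's 0.5 kcal/mol; in the gas phase as in the conductor-like model of toluene, the lower reaction energy belongs to the trifluoromethoxy member.

How often such an estimate holds was counted on some computed cases of the class; for further cases it may hold less often.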